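`CC[C:2](C)=[N+:8]=[N-:9].N#CC[CH:7]=[CH2:4]`

Which bonds have to be made here, and which have to give up order? You are looking at C2-C7, N9-C4, C2-N8 and C7-C4; find those four pairs of atoms in the reaction as drawn: `CC[C:2](C)=[N+:8]=[N-:9].N#CC[CH:7]=[CH2:4]>>CC[C@@:2]1(C)[N:8]=[N:9][CH2:4][C@H:7]1CC#N`.

The step drawn here, read from left to right, is a 1,3-dipolar cycloaddition of a diazo compound to an alkene.

What do you have on the left? One molecule is the diazo compound, a chain of C2, N8 and N9 with double bonds between neighbours, a formal plus charge on N8 and a formal minus charge on the end atom N9. C2 carries a methyl group and an ethyl group. The other molecule is a terminal alkene: C7 and C4 are doubly bonded, C4 is a methylene end, and C7 carries one hydrogen and a cyanomethyl group. And on the right? The product is a five-membered ring, running C2, N8, N9, C4, C7, with a double bond between the two nitrogens. Which bonds are new? C2-C7 forms, joining the carbon of the diazo compound to the substituted alkene carbon, and N9-C4 forms, joining the end nitrogen to the methylene end. Which bonds give up order? C2-N8 drops to a single bond, and C7-C4 drops to a single bond. The formal charges on N8 and N9 are gone as well. In the product, C2 and C7 are drawn as neighbouring stereocentres, each with its configuration specified.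

A reaction energy is the difference between the separate, relaxed molecules of the two sides; the energies are electronic, in the gas phase; the geometries come from B3LYP-D3(BJ)/def2-SVP and stay the same at both levels. The reaction energy of this step is -35.3 kcal/mol at B3LYP-D3(BJ)/def2-SVP, -41.6 kcal/mol at ωB97M-V/def2-TZVP; that is a shift of -6.3 kcal/mol. Within the class, over 719 counted steps, the median shift is -5.9 kcal/mol, with eight of ten between -7.4 kcal/mol and -4.4 kcal/mol; among those counted, this step lies inside that span. For a further step in this class, the class's rule gives that step's reaction energy at ωB97M-V/def2-TZVP as the one at B3LYP-D3(BJ)/def2-SVP less 5.9 kcal/mol, allowing 1.5 kcal/mol, that span's farthest reach from its median; that margin is on the change of level alone. Applied to this step, the rule turns -35.3 kcal/mol into -41.2 kcal/mol (less 5.9 kcal/mol); the value computed at ωB97M-V/def2-TZVP is -41.6 kcal/mol, a gap of 0.4 kcal/mol, inside the margin.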